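The forecaster's first thought on seeing the structures went to the reaction as drawn: `COC(=O)[N-:6][N+:3](C)=[CH2:7].C[C:8](CO)=[CH2:1]>>COC(=O)[N:6]1[N:3](C)[CH2:7][CH2:1][C@@:8]1(C)CO`. As drawn, from left to right, this step is a 1,3-dipolar cycloaddition of an azomethine imine to an alkene. Partner A is `[CH2:7]=[N+:3](C)[N-:6]C(=O)OC`, which bears N3, N6 and C7, and partner B is `[CH2:1]=[C:8](C)CO`, which bears C1 and C8.

In partner A, C7 is a methylene carbon double-bonded to N3, and N3 carries a methyl group and the formal positive charge. N6, joined to N3, carries the formal negative charge and the ester group. In partner B, C1 is the methylene end of the double bond, and C8 carries a methyl group and a hydroxymethyl group. The bonds that form are C7-C1 and N6-C8. The product as drawn is a five-membered ring with its two nitrogens side by side.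

The forecaster reasoned that C7 would be the electrophilic end of partner A, and that C1 would be the nucleophilic end of partner B. It reasoned that the two groups on C8 would make C1 the more electron-rich alkene carbon. The C7-C1 distance should then be the shorter of the two at the transition state. The N6-C8 distance should be the longer one, since N6 would be a delocalized, less nucleophilic nitrogen and C8 a fully substituted carbon. The forecaster argued that the substitution at C8 would make the approach demanding, and that it would push the barrier up somewhat. The forecaster judged the height of the barrier from the type of dipole and from an alkene it regarded as electron-neutral. The forecaster pictured the transition state as central, since bond formation would be appreciable yet short of complete.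

The optimised saddle point answers these points one at a time, beginning with the carbon-carbon contact, where it has C7-C1 measuring 2.15 Å at the transition state. The forecast of 2.18 Å for C7-C1 came out 0.03 Å too long, which counts as a hit. Across the nitrogen-carbon gap, the same structure has N6-C8 measuring 2.44 Å. The forecast of 2.50 Å for N6-C8 came out 0.06 Å too long, which counts as a hit. The finished ring then shows C7-C1 measuring 1.53 Å at the product end of the path and N6-C8 measuring 1.50 Å.

Distances alone leave open how far the bonding has come, and for that question the charges are IAO charges and the bond orders are of Wiberg's kind, in the IAO basis, at B3LYP-D3(BJ)/def2-SVP. The two forming bonds appear with a bond order of 0.39 for C7-C1 at the transition state and a bond order of 0.20 for N6-C8. The double bonds drawn in the two partners appear with a bond order of 1.39 for C7-N3 and a bond order of 1.53 for C1-C8. C7-C1 has made 39% of its change in bond order, and N6-C8 has made 22% of its change in bond order. The two forming bonds have made 30% of their change in bond order on average, and the calculation adds a synchronicity of 0.72 at the transition state. The blind forecast that the transition state would be central does not hold: the saddle point is early.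

The energetic side of the step needs its convention stated: unless something else is named, barriers are counted from the separated molecules and given in electronic energy, in the gas phase, at ωB97X-D/def2-TZVP//B3LYP-D3(BJ)/def2-SVP. The frontier orbitals come into view with the HOMO of partner A at -6.0 eV at B3LYP-D3(BJ)/def2-SVP and the LUMO of partner A at -1.6 eV at B3LYP-D3(BJ)/def2-SVP, while the alkene partner offers the HOMO of partner B at -6.9 eV at B3LYP-D3(BJ)/def2-SVP and the LUMO of partner B at 0.3 eV at B3LYP-D3(BJ)/def2-SVP. The gap from the HOMO of partner B to the LUMO of partner A at B3LYP-D3(BJ)/def2-SVP, 5.3 eV, is smaller than the gap from the HOMO of partner A to the LUMO of partner B at B3LYP-D3(BJ)/def2-SVP, 6.4 eV. Reshaping the molecules for the saddle point has its price, and the electronic distortion energy of partner A at B3LYP-D3(BJ)/def2-SVP in the gas phase, 11.0 kcal/mol, and that of partner B, 10.0 kcal/mol, are about the same. Against that price stands an electronic interaction energy of -28.1 kcal/mol between the two distorted partners at the transition state at B3LYP-D3(BJ)/def2-SVP in the gas phase. The step as a whole comes to a -54.9 kcal/mol reaction energy at ωB97X-D/def2-TZVP//B3LYP-D3(BJ)/def2-SVP in the gas phase, in electronic energy, between the separate, relaxed molecules of the two sides. Crossing the saddle point takes a barrier of 2.1 kcal/mol at ωB97X-D/def2-TZVP//B3LYP-D3(BJ)/def2-SVP in the gas phase, in electronic energy, above the separated molecules. The blind forecast of 16.5 kcal/mol for the barrier in electronic energy above the separated molecules at ωB97X-D/def2-TZVP//B3LYP-D3(BJ)/def2-SVP in the gas phase came out 14.4 kcal/mol too high.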